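Bonds to track in `[CH:7]#[N+:5][S-:1].C=CCOC(=O)[CH:3]=[CH2:4]>>C=CCOC(=O)[C@@H:3]1[CH:7]=[N:5][S:1][CH2:4]1`: C7-C3 and S1-C4 are the two new ones, and nothing is drawn as breaking outright. C3-C4 drops to a single bond. C7-N5 is drawn triple on the left and double on the right. Reading the product: a five-membered ring with one sulfur and one nitrogen in it, and the ester group with its allyl chain attached to a ring carbon. The allyl double bond stays as drawn.

As drawn, from left to right, this step is a 1,3-dipolar cycloaddition of a nitrile sulfide to an alkene.

Note to self: what do I actually mean when I write "the barrier" for this step? One saddle point, several correct numbers. How high is it in bare electronic energy? Where does it land with zero-point energy, with enthalpy, with free energy? What does the treatment of low modes do to it, and what does the standard state do?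

Convention first: the level is ωB97M-V/def2-TZVP//B3LYP-D3(BJ)/def2-SVP in the gas phase and the energies are given in electronic energy, unless something else is named; a barrier is counted from the separated molecules. For the saddle point itself, the calculation finds a 4.9 kcal/mol barrier in electronic energy above the separated molecules at ωB97M-V/def2-TZVP//B3LYP-D3(BJ)/def2-SVP in the gas phase.

Now walk through the kinds of energy, one at a time. Zero-point energy is the first rung, and here the step has a 6.4 kcal/mol barrier in electronic energy with zero-point energy above the separated molecules at ωB97M-V/def2-TZVP//B3LYP-D3(BJ)/def2-SVP in the gas phase. On the enthalpy rung the step has a 5.6 kcal/mol barrier in enthalpy above the separated molecules at ωB97M-V/def2-TZVP//B3LYP-D3(BJ)/def2-SVP in the gas phase. Going from electronic energy to enthalpy at B3LYP-D3(BJ)/def2-SVP in the gas phase moves the barrier, counted from the separated molecules, by 0.7 kcal/mol, which counts as about the same.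

Free energy comes next, and going from electronic energy to free energy (harmonic, 1 atm) at B3LYP-D3(BJ)/def2-SVP in the gas phase raises the barrier, counted from the separated molecules, by 12.6 kcal/mol. On this rung the step has a 17.5 kcal/mol barrier in free energy (harmonic, 1 atm) above the separated molecules at ωB97M-V/def2-TZVP//B3LYP-D3(BJ)/def2-SVP in the gas phase.

The treatment of low modes after Grimme gives each vibration an entropy between that of a harmonic oscillator and that of a free rotor, the softer the vibration the closer to the rotor, while zero-point energy and enthalpy stay harmonic. With that treatment in place, the step has an 18.2 kcal/mol barrier in free energy (low modes after Grimme, 1 atm) above the separated molecules at ωB97M-V/def2-TZVP//B3LYP-D3(BJ)/def2-SVP in the gas phase.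

Last switch, the standard state, and I want both versions written down. The harmonic version comes out as a 15.6 kcal/mol barrier in free energy (harmonic, 1 M) above the separated molecules at ωB97M-V/def2-TZVP//B3LYP-D3(BJ)/def2-SVP in the gas phase. The version with low modes after Grimme comes out as a 16.3 kcal/mol barrier in free energy (low modes after Grimme, 1 M) above the separated molecules at ωB97M-V/def2-TZVP//B3LYP-D3(BJ)/def2-SVP in the gas phase.

Where does the step lead, then? The computed path has a reaction energy of -37.0 kcal/mol in electronic energy between the minima at the two ends of the path at B3LYP-D3(BJ)/def2-SVP in the gas phase. The same path has a reaction energy of -45.5 kcal/mol in electronic energy between the minima at the two ends of the path at ωB97M-V/def2-TZVP//B3LYP-D3(BJ)/def2-SVP in the gas phase.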